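A: Here is the step as drawn: `N1(C)C(COc2[c:5]1[cH:9][c:3](Cl)cc2C(=O)NC[C@H]1CCCN1CC)=O.F[C:2](F)F>>N1(C(=O)COC2=C(C=[C:3](Cl)[C@@H:9]([C:2](F)(F)F)[C:5]21)C(NC[C@@H]1N(CC)CCC1)=O)C`. The forecaster thought of the trifluoromethyl radical adding to a hydrogen-bearing ring carbon.

B: Which atoms do the structures put around that carbon?

A: In the substrate C9 bears hydrogen and lies between C3, which bears chlorine, and C5, which bears the ring nitrogen. In the product C9 carries the trifluoromethyl group. C9-C2 is the one bond drawn as forming, and no bond breaks. The change drawn is an attack of a small carbon radical at a carbon of a six-membered aromatic ring.

B: What energy profile did that suggest?

A: The forecaster reasoned that a strong new carbon-carbon sigma bond would make the step clearly exothermic. It argued that the transition state should therefore come early, with a long forming bond.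

B: And the radical left behind in the ring?

A: The forecaster reasoned that spin would spread onto C5, C3 and the carbon bearing the carboxamide.

B: What of the incoming radical's character?

A: The forecaster judged the radical strongly electrophilic. It expected the ring nitrogen and the ring oxygen to donate enough for polar effects to favour the approach.

B: And the neighbours of C9?

A: The forecaster expected the chlorine and the nitrogen methyl group to matter only slightly at such a separation. It reasoned that the large substrate would add dispersion attraction at the transition state.

B: What would keep a barrier there at all?

A: The forecaster reasoned that the loss of aromatic character would keep the barrier from vanishing. It concluded with one figure for the barrier and one for the C9-C2 distance at the transition state.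

B: What do the calculated numbers rest on?

A: The measure is gas-phase electronic energy, from the separated molecules. OrbMol v2 (a neural network potential) provided both geometries and energies.

B: How high is the climb?

A: The addition to C9 has a barrier of 2.5 kcal/mol, and the blind forecast of 2.5 kcal/mol for the barrier proved right to the printed digit. The path was traced from one initial conformer.

B: And the energy of the whole step?

A: The step comes with a -21.9 kcal/mol reaction energy between the separated, relaxed molecules of both sides.

B: What do the ring bonds at C9 look like?

A: The computation returns C3-C9 of length 1.39 Å at the reactant end, a C3-C9 distance of 1.41 Å in the transition structure and a C3-C9 distance of 1.50 Å at the product end of the path. The other ring bond shows C9-C5 measuring 1.38 Å in the path's first minimum, a C9-C5 distance of 1.41 Å in the transition state and a C9-C5 distance of 1.50 Å at the product end.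

B: And the new bond?

A: The product has C9-C2 at 1.55 Å at the end of the path. The optimised transition state has C9-C2 of length 2.22 Å at the saddle, and the forecast of 2.35 Å for C9-C2 ended up 0.13 Å too long. The potential was built to copy ωB97M-V/def2-TZVPD. The energy of the separated reactants was raised by four tenths of a kcal/mol, to match DFT on steps of this kind.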